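`CCO[C:1](=[CH2:6])[CH2:2][S@@:4](C)=[O:3]`

Of C6-O3 and C2-S4, which has to be made and which broken? Read it off the reaction as drawn: `CCO[C:1](=[CH2:6])[CH2:2][S@@:4](C)=[O:3]>>CCO[C:1]([CH2:6][O:3][S:4]C)=[CH2:2]`.

The step drawn here, read from left to right, is a [2,3]-sigmatropic rearrangement of an allylic sulfoxide or selenoxide (the Mislow-Evans type).

What do you have on the left? C1 carries an ethoxy group, a double bond to the methylene carbon C6 and a single bond to the methylene carbon C2. C2 is bonded to S4, and S4 carries a methyl group and a double bond to O3; as drawn, S4 is a stereocentre. What do you have on the right? An allyl methyl sulfenate: C2 is now the terminal methylene of the double bond, and C6 is a methylene carbon bonded to O3. O3 is bonded to S4, whose other partner is the methyl group, and the drawing has no stereocentre at S4. Your answer, then: C6-O3 forms and C2-S4 breaks. C1-C2 rises to a double bond, C6-C1 drops to a single bond, and S4-O3 drops to a single bond.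

A reaction energy is the difference between the reactant and the product, each at its lowest located minimum; electronic energies in the gas phase are used throughout; both levels are run on one set of geometries, from B3LYP-D3(BJ)/def2-SVP.

This step's reaction energy reads -8.2 kcal/mol at B3LYP-D3(BJ)/def2-SVP and 2.7 kcal/mol at ωB97M-V/def2-TZVP: a shift of +10.9 kcal/mol; the reaction energy's sign turns between the two levels.

For this class (139 counted steps), the shift has its median at +8.8 kcal/mol; +2.1 kcal/mol to +10.7 kcal/mol holds eight of ten; this step is among those counted and lies over that span.

With a further step of this class in hand, the reaction energy at ωB97M-V/def2-TZVP is estimated as the one at B3LYP-D3(BJ)/def2-SVP plus 8.8 kcal/mol; 6.7 kcal/mol is the margin, as far as that span reaches from the median; it is the shift's spread that the margin measures: how near either level comes to the true value is another matter.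

Worked on this step, -8.2 kcal/mol plus 8.8 kcal/mol makes 0.6 kcal/mol; the value computed at ωB97M-V/def2-TZVP is 2.7 kcal/mol; the difference, 2.1 kcal/mol, is inside the margin; a step beyond the span's end nearer the median can still lie inside the margin, which is the span's longer side.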